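One bond has to be made and two broken in `COC[CH2:5][C:8](=O)[N:6]=[N+:7]=[N-:2]>>COC[CH2:5][N:6]=[C:8]=O.[N:7]#[N:2]`: C5-N6 forms, while C5-C8 and N6-N7 break. The step drawn here, read from left to right, is a Curtius rearrangement. The reactant `COC[CH2:5][C:8](=O)[N:6]=[N+:7]=[N-:2]` is an acyl azide, in which C8 bears the carbonyl oxygen and the chain N6, N7, N2, with a positive formal charge on N7 and a negative one on N2. C5 is a methylene carbon that carries two hydrogens and a methoxymethyl group, and it passes from C8 to N6. The product side holds two separate molecules. One is the isocyanate `COC[CH2:5][N:6]=[C:8]=O`, in which N6 stands between C5 and C8 and C8-N6 rises to a double bond, beside the carbon-oxygen double bond at C8. The other is dinitrogen `[N:7]#[N:2]`, built from N7 and N2, where N7-N2 rises to a triple bond and neither atom bears a formal charge. A reaction energy is the difference between the separate, relaxed molecules of the two sides; the two levels differ in how the energy is computed, not in the structures: the geometries are those of B3LYP-D3(BJ)/def2-SVP; electronic energies in the gas phase are used throughout. From B3LYP-D3(BJ)/def2-SVP to B3LYP-D3(BJ)/def2-TZVP this step's reaction energy goes from -44.6 kcal/mol to -49.0 kcal/mol; that is a shift of -4.4 kcal/mol. Among the 224 steps counted for this class, the median shift is -4.8 kcal/mol, with eight of ten between -5.4 kcal/mol and -4.5 kcal/mol; among those counted, this step lies over that span. For a further step of this class, take 4.8 kcal/mol off its reaction energy at B3LYP-D3(BJ)/def2-SVP to estimate the one at B3LYP-D3(BJ)/def2-TZVP, give or take 0.6 kcal/mol (how far that span reaches from its median); such a margin covers the move from one level to the other and says nothing of the error left at the second. On this step: -44.6 kcal/mol less 4.8 kcal/mol gives -49.4 kcal/mol, against -49.0 kcal/mol at B3LYP-D3(BJ)/def2-TZVP; the difference, 0.4 kcal/mol, is inside the margin; since the margin is the span's longer side, a step beyond the end nearer the median can still lie inside it.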